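`[CH:5]#[N+:9][NH-:4].Fc1cc(F)cc([C:6]#[CH:8])c1>>Fc1cc(F)cc(-[c:6]2[cH:5][n:9][nH:4][cH:8]2)c1`

`[CH:5]#[N+:9][NH-:4].c1coc([C:6]#[CH:8])c1>>c1coc(-[c:6]2[cH:5][n:9][nH:4][cH:8]2)c1`

Each of the two reactions drawn here, read from left to right, is a 1,3-dipolar cycloaddition of a nitrile imine to an alkyne.

The 3,5-difluorophenyl member and the 2-furyl member share one partner, the parent nitrile imine: a chain of three heavy atoms in which C5, carrying one hydrogen, is triple-bonded to the positively charged N9, and N9 is singly bonded to the negatively charged N4, which also carries one hydrogen. Each second partner is a terminal alkyne with a triple bond C6-C8, where C8 carries a hydrogen and C6 carries the ring substituent. In both members two bonds form, C5-C6 and N4-C8, and no bond breaks as drawn. The triple bonds C5-N9 and C6-C8 of the reactants stand as ring bonds in the product. The one group that is changed is the substituent on C6, an atom that gains a bond: the 3,5-difluorophenyl member has a benzene ring with fluorine atoms at both meta positions, and the 2-furyl member has a five-membered furan ring, joined through the carbon next to its oxygen. The products are pyrazoles: the ring runs C6, C5, N9, N4, C8, with a hydrogen on N4 and the changed group on C6.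

Either member's barrier starts from the separated molecules; the kind of energy and the level stay the same throughout: electronic energy, at B3LYP-D3(BJ)/def2-SVP; no lower barrier is named where the two lie within 1.0 kcal/mol; the energies in both media rest on the geometries optimised in the gas phase. The barriers in the gas phase are 6.5 kcal/mol for the 3,5-difluorophenyl member and 4.8 kcal/mol for the 2-furyl member; the gap is 1.7 kcal/mol, and the lower barrier is the 2-furyl member's. For the 3,5-difluorophenyl member the barrier in a conductor-like polarizable continuum model of acetonitrile is 8.7 kcal/mol, for the 2-furyl member it is 7.0 kcal/mol: the 2-furyl member has the lower barrier, by 1.7 kcal/mol. With the change of medium the 3,5-difluorophenyl member's barrier moves by +2.2 kcal/mol and the 2-furyl member's by +2.2 kcal/mol; the gap, the 2-furyl member's barrier less the 3,5-difluorophenyl member's, stays at -1.7 kcal/mol: unchanged to the tenth. For the 83 pairs counted in this class, which 97 reactions make up, barriers move by 2.0 kcal/mol in the median, gaps by 0.3 kcal/mol, each taken without its sign; in eight of ten pairs the gap moves by 0.8 kcal/mol at most; the order that is called in the gas phase, in 36 pairs, stands in the conductor-like model of acetonitrile in 30, is turned round in none and is too close to call in 6; this pair is among those counted. As for a further pair of this class, the gap in the gas phase carries over to the conductor-like model of acetonitrile as it is, within 0.8 kcal/mol in eight cases of ten; the barriers themselves move at least twice as far: 2.0 kcal/mol in the median against 0.3 kcal/mol; these numbers leave aside how near the continuum model comes to the truth. For this pair the gap's move is 0.0 kcal/mol: within the 0.8 kcal/mol that covers eight cases of ten; the pair's order holds: the 2-furyl member has the lower barrier in the gas phase and in the conductor-like model of acetonitrile.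

How often such an estimate holds was counted on some computed cases of the class; for further cases it may hold less often.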